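`COC(=O)CC[C@@:8]1([N:9](C)C)[N:5]=[N:2]1`

The reactant is built on a three-membered ring of one carbon and two nitrogens, and the two nitrogens are joined by a double bond. The ring carbon C8 also bears N9, a dimethylamino nitrogen, and a chain of two methylene groups that ends in the ester group. N5 and N2 carry no substituents; each is bonded only to the other and to C8. The step as drawn is `COC(=O)CC[C@@:8]1([N:9](C)C)[N:5]=[N:2]1>>COC(=O)CC[C:8][N:9](C)C.[N:5]#[N:2]`.

The step drawn here, read from left to right, is a loss of dinitrogen from a diazirine to a carbene.

C8-N5 and C8-N2 both break in the same step. C8 keeps N9 and the chain. N5-N2, drawn double in the ring, is drawn triple in the departing dinitrogen. How high is the barrier to this loss? What becomes of that number as one kind of energy gives way to the next? And from which point on the path is it counted?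

For the figures that come, energies are given in electronic energy at ωB97M-V/def2-TZVP//B3LYP-D3(BJ)/def2-SVP in the gas phase, unless something else is named, and a barrier is counted from the reactant at its lowest located minimum. The calculation places the saddle point at a 21.6 kcal/mol barrier in electronic energy above the reactant at its lowest located minimum at ωB97M-V/def2-TZVP//B3LYP-D3(BJ)/def2-SVP in the gas phase. Zero-point energy comes in next, with a 19.5 kcal/mol barrier in electronic energy with zero-point energy above the reactant at its lowest located minimum at ωB97M-V/def2-TZVP//B3LYP-D3(BJ)/def2-SVP in the gas phase. The enthalpy count yields a 20.0 kcal/mol barrier in enthalpy above the reactant at its lowest located minimum at ωB97M-V/def2-TZVP//B3LYP-D3(BJ)/def2-SVP in the gas phase. Free energy with harmonic vibrations brings an 18.3 kcal/mol barrier in free energy (harmonic, 1 atm) above the reactant at its lowest located minimum at ωB97M-V/def2-TZVP//B3LYP-D3(BJ)/def2-SVP in the gas phase.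

The treatment of low modes after Grimme gives each vibration an entropy between that of a harmonic oscillator and that of a free rotor, closer to the rotor the softer the vibration, while zero-point energy and enthalpy stay harmonic. With that treatment the step has an 18.7 kcal/mol barrier in free energy (low modes after Grimme, 1 atm) above the reactant at its lowest located minimum at ωB97M-V/def2-TZVP//B3LYP-D3(BJ)/def2-SVP in the gas phase.

The standard state is the next thing to vary. The harmonic count then stands at an 18.3 kcal/mol barrier in free energy (harmonic, 1 M) above the reactant at its lowest located minimum at ωB97M-V/def2-TZVP//B3LYP-D3(BJ)/def2-SVP in the gas phase. The count with low modes after Grimme stands at an 18.7 kcal/mol barrier in free energy (low modes after Grimme, 1 M) above the reactant at its lowest located minimum at ωB97M-V/def2-TZVP//B3LYP-D3(BJ)/def2-SVP in the gas phase.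

Each figure so far shares one zero. The minimum at the reactant end of the path is a starting point of its own, and counted from it the step has a 19.4 kcal/mol barrier in electronic energy above the minimum at the reactant end of the path at ωB97M-V/def2-TZVP//B3LYP-D3(BJ)/def2-SVP in the gas phase.

Where does the step lead? The step shows a reaction energy in electronic energy between the minima at the two ends of the path at ωB97M-V/def2-TZVP//B3LYP-D3(BJ)/def2-SVP in the gas phase that comes to -23.7 kcal/mol. The same path also has a reaction energy in electronic energy between the minima at the two ends of the path at B3LYP-D3(BJ)/def2-SVP in the gas phase that comes to -18.4 kcal/mol.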